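Selenium carries a methyl group, a doubly bonded oxygen and an allyl chain in this step: `C[Se@@:5]([CH2:3][C:4](c1cccc([N+](=O)[O-])c1)=[CH2:7])=[O:2]>>C[Se:5][O:2][CH2:7][C:4](c1cccc([N+](=O)[O-])c1)=[CH2:3]`. As drawn, from left to right, this step is a [2,3]-sigmatropic rearrangement of an allylic sulfoxide or selenoxide (the Mislow-Evans type).

In the reactant, Se5 holds the methyl group, O2 through a double bond and the methylene carbon C3, and it is drawn as a stereocentre. C3 is joined to C4, the middle carbon of the allyl unit. C4 bears a phenyl ring with a nitro group in the meta position, and it has a double bond to C7. C3 and C7 are both methylene carbons, each with two hydrogens, and neither carries a further group. O2 and C7 share no bond in the reactant.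

The C3-Se5 bond breaks and the new C7-O2 bond forms, placing O2 between Se5 and C7 in the product. C4-C3 rises to a double bond, with C3 now the bare methylene end of the chain. C7-C4 drops to a single bond. Se5-O2 drops to a single bond as well. Selenium in the product has two neighbours, the methyl group and O2, and no stereocentre is drawn there. At the saddle point the reacting atoms form a ring of five atoms.

No structure was relaxed in a solvent model: each such model acts on the gas-phase geometries as they are; the barriers told here are electronic energies, all at B3LYP-D3(BJ)/def2-SVP; a barrier is counted from the reactant at its lowest located minimum. From the gas phase to a conductor-like polarizable continuum model of toluene this step's barrier goes from 8.4 kcal/mol to 10.0 kcal/mol: a change of +1.6 kcal/mol. Taking the 157 counted steps of the class together, a median shift of +1.5 kcal/mol is found, and a span of +1.0 kcal/mol to +1.8 kcal/mol for eight of ten; this step is one of the counted; it lies within that span. Should a further step of the class come up, add 1.5 kcal/mol to the value in the gas phase, and the result estimates that step's barrier in the conductor-like model of toluene, the margin being 0.5 kcal/mol, the farthest that the span runs from its median; the margin is on the shift alone, not on how true the continuum model is. On the present step 8.4 kcal/mol plus 1.5 kcal/mol comes out at 9.9 kcal/mol, while the conductor-like model of toluene gives 10.0 kcal/mol, so that 0.1 kcal/mol lies between the two, inside the margin; had nothing been added, 1.6 kcal/mol would lie between the two.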